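Student: In `CCC/[C:7]([CH-:1][N+:3]#[C:2]C)=[N:9]\C>>CCC[c:7]1[cH:1][n:3][c:2](C)[n:9]1C`, which bonds have to be made and which have to be broken?

Tutor: C2-N9 is the one bond to make, and the set of bonds to break is empty. As drawn, from left to right, this step is a ring closure of a C-imidoyl nitrile ylide to an imidazole. The left side is a single open chain that carries two opposite formal charges: the negative one stands on C1, which bears one hydrogen, and the positive one on N3. N3 is joined to C2 by a triple bond, and C2 bears a methyl group. At the other end of the chain, C7 carries a propyl group and is joined to N9 by a double bond, and N9 bears a second methyl group. The right side is a neutral imidazole, whose ring of five atoms runs C7, C1, N3, C2, N9, with two nitrogens in it. The new bond C2-N9 closes that ring by joining the carbon end of the triple bond to the nitrogen end of the double bond. In the drawn structures, three bonds between the labelled atoms change their order. C2-N3, triple on the left, drops to a double bond. C7-N9 drops to a single bond. C1-C7 rises to a double bond. Both formal charges of the chain are gone on the right.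

A reaction energy here is the product side's energy less the reactant side's, taken between the reactant and the product, each at its lowest located minimum; the class is one in which one molecule becomes another; the level is B3LYP-D3(BJ)/def2-SVP in the gas phase, for geometries and harmonic frequencies too. The correction of this step is +2.8 kcal/mol: its reaction energy is -61.4 kcal/mol in electronic energy and -58.6 kcal/mol with zero-point energy. With the count of molecules unchanged no vibration is won from free motion or lost to it; each vibration holds zero-point energy even at absolute zero, and the correction comes from how stiff the vibrations are on either side. Over 14,077 computed steps of every class in which one molecule becomes another (up to 26 non-hydrogen atoms), the corrections have their median at 0.0 kcal/mol; -0.9 kcal/mol to +1.8 kcal/mol holds four in five; a step of an unknown class can go by its electronic reaction energy alone, give or take 1.8 kcal/mol. In this class by itself 43 steps are counted: a median correction of +3.0 kcal/mol, with four in five from +2.7 kcal/mol to +3.3 kcal/mol; this step's own correction lies inside that range. The reaction energy with zero-point energy of a further step of this class is estimated by its electronic reaction energy plus 3.0 kcal/mol, the margin being 0.3 kcal/mol, as far as that range reaches from the median; what the margin covers is the correction's spread, not the error of a reaction energy. This step by the coarser rule: -61.4 kcal/mol unchanged, against -58.6 kcal/mol from the calculation, a gap of 2.8 kcal/mol, outside that rule's margin of 1.8 kcal/mol. The class's rule yields -61.4 kcal/mol plus 3.0 kcal/mol, that is -58.4 kcal/mol, and leaves 0.2 kcal/mol to the computed -58.6 kcal/mol: inside the class's margin of 0.3 kcal/mol; here the class's rule comes nearer.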